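The bonds to be made and broken are read off the atom labels of `C[C:6](=[O:9])[O:1][C@@H:2](c1ccoc1)[CH3:4]>>C[C:6]([OH:9])=[O:1].c1cc([CH:2]=[CH2:4])co1`. The step drawn here, read from left to right, is an ester pyrolysis (syn elimination of an acid from a carboxylic or carbonic ester). On the left stands a single molecule, an acetate ester: C6 carries a methyl group, is double-bonded to O9 and single-bonded to O1, and O1 is joined to C2. C2 carries a hydrogen, a furan ring and the methyl carbon C4, and it is a stereocentre as drawn. The furan is a five-membered ring with one oxygen, and C2 is attached to a ring carbon that has no bond to that oxygen. C4 bears three hydrogens, one of them H4. On the right stand two molecules: acetic acid, `C[C:6](=[O:1])[OH:9]`, and a furan with a vinyl group on that same ring carbon, `[CH2:4]=[CH:2]c1ccoc1`. H4 passes from C4 to O9, so H4-O9 is new and H4-C4 is gone; C2-O1 is gone as well. C4-C2 rises to a double bond, which is the vinyl group of the product. O1-C6 rises to a double bond and C6-O9 drops to a single bond, which makes O9 the hydroxyl oxygen of the acid. At the transition state H4, O9, C6, O1, C2 and C4 form a ring of six atoms. The geometries come from B3LYP-D3(BJ)/def2-SVP and stay the same at both levels; electronic energies in the gas phase are used throughout; each reaction energy is taken between the separate, relaxed molecules of the two sides. For this step the calculation gives a reaction energy of 18.8 kcal/mol at B3LYP-D3(BJ)/def2-SVP and of 17.5 kcal/mol at ωB97M-V/def2-TZVP; the shift is -1.3 kcal/mol. In this class, with 220 steps counted, the shift has a median of -2.0 kcal/mol, eight of ten from -3.3 kcal/mol to -0.9 kcal/mol; this step is among those counted and lies inside that span. As to a further step of the class, take 2.0 kcal/mol off the value at B3LYP-D3(BJ)/def2-SVP, and the result estimates that step's reaction energy at ωB97M-V/def2-TZVP, give or take 1.3 kcal/mol (how far that span reaches from its median); the margin tells how well the one level can stand in for the other in this class, not how accurate either is. Applied to this step, the rule turns 18.8 kcal/mol into 16.8 kcal/mol (less 2.0 kcal/mol); the calculation at ωB97M-V/def2-TZVP has 17.5 kcal/mol, 0.7 kcal/mol away, inside the margin.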